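In `c1coc([C:10]2=[CH:12][CH2:11][CH2:7][CH:5]=[CH:3]2)c1.N#C/[CH:13]=[CH:4]/C#N>>c1coc(-[c:10]2[cH:3][cH:5][cH:7][cH:11][cH:12]2)c1.N#C[CH2:13][CH2:4]C#N`, the bonds H11-C13 and H7-C4 have to form, and the bonds H11-C11 and C7-H7 have to break. As drawn, from left to right, this step is a transfer of two hydrogens from a dihydroarene to an alkene, drawn as one step. The six-membered ring of `[CH:5]1=[CH:3][C:10](c2ccco2)=[CH:12][CH2:11][CH2:7]1` carries the furan ring on C10 and holds two saturated carbons, C11 and C7, bonded to each other; H11 is attached to C11 and H7 to C7. The other four ring carbons carry two double bonds. The partner `N#C/[CH:13]=[CH:4]/C#N` has one carbon-carbon double bond, C13-C4, with one cyano group on each of its carbons. Each of these two carbons takes up one hydrogen: H11 goes to C13 and H7 goes to C4. C13-C4 drops to a single bond, giving `N#CCCC#N`, and the six-membered ring ends as the benzene ring of `c1ccc(-c2ccco2)cc1`.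

How high does the saddle point of this transfer lie above the two separated molecules? How does that height depend on the method used for the energy, with the geometries held the same? What energy separates the two ends of the path?

The saddle point is one structure, yet the barrier quoted for it depends on how its energy is evaluated. As a convention, the level is ωB97M-V/def2-TZVP//B3LYP-D3(BJ)/def2-SVP in the gas phase and the energies are given in electronic energy, unless something else is named; a barrier is counted from the separated molecules. The calculation gives this saddle point a 29.7 kcal/mol barrier in electronic energy above the separated molecules at ωB97M-V/def2-TZVP//B3LYP-D3(BJ)/def2-SVP in the gas phase.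

The next question keeps the structures and changes the method. On the geometries optimised at B3LYP-D3(BJ)/def2-SVP, the saddle point's and those of the minima on both sides, the barrier in electronic energy above the separated molecules in the gas phase comes to 18.1 kcal/mol at B3LYP-D3(BJ)/def2-SVP, 27.9 kcal/mol at M06-2X/def2-TZVP, 15.2 kcal/mol at PBE0-D3(BJ)/def2-SVP, 26.8 kcal/mol at ωB97X-D/def2-TZVP and 29.7 kcal/mol at ωB97M-V/def2-TZVP. Each of the other levels can also be read against the level of the geometries themselves. Going from B3LYP-D3(BJ)/def2-SVP to M06-2X/def2-TZVP//B3LYP-D3(BJ)/def2-SVP, in electronic energy in the gas phase, raises the barrier, counted from the separated molecules, by 9.8 kcal/mol. Going from B3LYP-D3(BJ)/def2-SVP to ωB97X-D/def2-TZVP//B3LYP-D3(BJ)/def2-SVP, in electronic energy in the gas phase, raises the barrier, counted from the separated molecules, by 8.7 kcal/mol. A third comparison starts from the same level: going from B3LYP-D3(BJ)/def2-SVP to PBE0-D3(BJ)/def2-SVP//B3LYP-D3(BJ)/def2-SVP, in electronic energy in the gas phase, lowers the barrier, counted from the separated molecules, by 2.9 kcal/mol.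

There remains the place where the step leads. The path ends at a reaction energy of -40.3 kcal/mol in electronic energy between the minima at the two ends of the path at B3LYP-D3(BJ)/def2-SVP in the gas phase. The final level gives a reaction energy of -41.7 kcal/mol in electronic energy between the minima at the two ends of the path at ωB97M-V/def2-TZVP//B3LYP-D3(BJ)/def2-SVP in the gas phase.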